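`CC(C)=[C:6]([C-:9]=[NH2+:1])[CH3:2]`

Two bonds carry this step: C2-C9 forms and C2-C6 breaks. That is a methyl group, C2, moving from one carbon to its neighbour. The whole reaction is `CC(C)=[C:6]([C-:9]=[NH2+:1])[CH3:2]>>CC(C)=[C:6]=[C:9]([NH2:1])[CH3:2]`.

In the starting material `CC(C)=[C:6]([CH3:2])[C-:9]=[NH2+:1]`, C6 is one end of a tetrasubstituted double bond and holds the methyl C2 as well as C9. As drawn, C9 bears a negative formal charge and is doubly bonded to N1, which bears the positive one. In the product `CC(C)=[C:6]=[C:9]([CH3:2])[NH2:1]`, the methyl sits on C9, and no formal charges are left. The drawing also shows that C9-N1 drops to a single bond and that C9-C6 rises to a double bond, so C6 becomes the middle carbon of two cumulated double bonds and N1 becomes a plain amino group.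

At the saddle point the migrating carbon is held between its old and its new partner: C2, C6 and C9 form a three-membered ring of reacting atoms, and the C9-N1 bond lies outside that ring.

A chemist planning around such a shift asks two things. How high is the barrier for passing a methyl group across one carbon-carbon bond? And how does the number differ when other levels of theory are applied to the same saddle point and minima?

A word on conventions comes before any energy: unless something else is named, an energy here is an electronic energy at B3LYP-D3(BJ)/def2-SVP in the gas phase, and a barrier is counted from the minimum at the reactant end of the path. All structures were optimised at B3LYP-D3(BJ)/def2-SVP, and every other level is a single point on them.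

For the climb, the barrier in electronic energy above the minimum at the reactant end of the path in the gas phase, always with the saddle point and the minima on both sides as optimised at B3LYP-D3(BJ)/def2-SVP, comes to 48.2 kcal/mol at B3LYP-D3(BJ)/def2-SVP, 47.4 kcal/mol at B3LYP/def2-SVP and 46.8 kcal/mol at M06-2X/def2-TZVP.

What does the product end look like at the geometry's own level? The computed answer is a reaction energy of -18.6 kcal/mol in electronic energy between the minima at the two ends of the path at B3LYP-D3(BJ)/def2-SVP in the gas phase.

Next comes the level without the added correction term in its name. As for the barrier, set against B3LYP-D3(BJ)/def2-SVP, B3LYP/def2-SVP//B3LYP-D3(BJ)/def2-SVP moves the barrier, counted from the minimum at the reactant end of the path, by 0.8 kcal/mol, which counts as about the same, both in electronic energy in the gas phase. For the overall change this level yields a reaction energy of -20.1 kcal/mol in electronic energy between the minima at the two ends of the path at B3LYP/def2-SVP//B3LYP-D3(BJ)/def2-SVP in the gas phase.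

The remaining level has a different name in both of its parts. Its single points return a reaction energy of -20.0 kcal/mol in electronic energy between the minima at the two ends of the path at M06-2X/def2-TZVP//B3LYP-D3(BJ)/def2-SVP in the gas phase. As for the barrier, set against B3LYP-D3(BJ)/def2-SVP, M06-2X/def2-TZVP//B3LYP-D3(BJ)/def2-SVP lowers the barrier, counted from the minimum at the reactant end of the path, by 1.3 kcal/mol, both in electronic energy in the gas phase.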